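`CCC[C:4]#[N+:7][CH-:2][C:6](C)=[C:1](C)[CH3:3]>>CCC/[CH:4]=[N:7]/[CH:2]=[C:6](/C)[C:1](C)=[CH2:3]`

`C[C:1]([CH3:3])=[C:6](C)[CH-:2][N+:7]#[C:4]C#N>>C[C:1](=[CH2:3])/[C:6](C)=[CH:2]\[N:7]=[CH:4]\C#N`

The two reactions shown share their class: either one, taken from left to right as drawn, is a [1,6] shift of hydrogen from a methyl group, cis to the dipole on the far carbon of the vinyl group, to the nitrile carbon of a C-vinyl nitrile ylide, giving a 2-azatriene.

The propyl member and the cyano member share one chain of six atoms, C4, N7, C2, C6, C1 and C3, and the bonds that differ between the two sides are the same ones in each. On the left-hand side stands the nitrile ylide: C4 is triply bonded to N7, which carries a formal positive charge; C2, joined to N7, carries a formal negative charge; C6 is doubly bonded to C1; and C3 is the carbon of a methyl group on C1, holding H3. On the right-hand side stands the azatriene, with no formal charges and with C4 doubly bonded to N7. The H3-C4 bond is new there and the H3-C3 bond is gone, so C4 bears a hydrogen and C3 is a methylene end. C6-C2 and C3-C1 each rise to a double bond, and C1-C6 drops to a single bond. The one group that is changed stands on C4: the propyl member has a propyl group there, the cyano member a cyano group. On both sides that group is bonded directly to C4, an atom whose bonds change.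

Reaction energies are ranked with their signs, the more negative being the lower, and not ranked at 1.0 kcal/mol or less apart; a reaction energy is, for both members, the difference between the reactant and the product, each at its lowest located minimum, left-hand side subtracted from right-hand side; the same structures, optimised at B3LYP-D3(BJ)/def2-SVP, are used for both kinds of energy, and the harmonic frequencies come from that level; what is compared throughout is the reaction energy at B3LYP-D3(BJ)/def2-SVP in the gas phase; each free energy is that of ideal gases at 1 atm and 298.15 K. The propyl member has a reaction energy of -23.0 kcal/mol in electronic energy, the cyano member one of -20.3 kcal/mol; the two differ by 2.7 kcal/mol, with the propyl member the lower. The propyl member's reaction energy in free energy amounts to -20.8 kcal/mol, the cyano member's to -18.0 kcal/mol; the propyl member's reaction energy is the lower of the two, by 2.8 kcal/mol. The difference, the cyano member's reaction energy less the propyl member's, is what a formal exchange would cost or give: the cyano member's reaction forwards together with the propyl member's backwards. The step from electronic energy to free energy changes the reaction energy of the propyl member by +2.2 kcal/mol and that of the cyano member by +2.3 kcal/mol; that takes the difference from +2.7 kcal/mol to +2.8 kcal/mol: a change of 0.1 kcal/mol. Within the class (123 counted pairs from 113 reactions), by size, reaction energies shift by 2.1 kcal/mol in the median and differences change by 0.5 kcal/mol; eight in ten differences change by no more than 1.0 kcal/mol; a lower member can be named in electronic energy in 88 pairs: in free energy the same member is lower in 78, the other in none, and the call is too close in 10; the pairs counted for the class include this pair. In the case of one more pair from this class, the difference in free energy can be put equal to the one in electronic energy, a rule that is off by 1.0 kcal/mol or less eight times out of ten; of the 88 ranked pairs the ranking survives in 78; a difference changes by 0.5 kcal/mol in the median, a reaction energy on its own shifts by 2.1 kcal/mol: at least twice as much; the counts compare one setting with the other and give no verdict on the harmonic treatment. Carried over unchanged, this pair's difference would be off by 0.1 kcal/mol, within the 1.0 kcal/mol allowed; and the propyl member keeps the lower reaction energy from electronic energy to free energy.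

How often such an estimate holds was counted on some computed cases of the class; for further cases it may hold less often.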